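Bonds to make and break, read off `COC(=O)C[C@H:2](C)[C:5](=O)[CH:4]=[N+:9]=[N-:7]>>COC(=O)C[C@H:2](C)[CH:4]=[C:5]=O.[N:9]#[N:7]`: C2-C4 forms, C2-C5 and C4-N9 break. The step drawn here, read from left to right, is a Wolff rearrangement. The reactant is an alpha-diazo ketone. C5 is its carbonyl carbon, double-bonded to oxygen and single-bonded to both C2 and C4. C4 carries one hydrogen and the diazo group, in which N9 is the central nitrogen with the formal plus charge and N7 the terminal nitrogen with the formal minus charge. C2 is drawn as a stereocentre and carries a hydrogen, a methyl group and a methylene that leads on to a methyl ester. Going across the arrow, C2 passes from C5 to C4, and C4 gives up N9. C4-C5 rises to a double bond. The organic product is a ketene, with C5 double-bonded to both C4 and oxygen, and with C4 holding C2 and its hydrogen. N9 leaves with N7 as a neutral molecule of dinitrogen, and N9-N7, drawn double in the reactant, is triple in that molecule. One level serves throughout, B3LYP-D3(BJ)/def2-SVP, and the energies are electronic; every structure stays as optimised in the gas phase; a solvent model changes the energy alone; a barrier is counted from the reactant at its lowest located minimum. This step has a barrier of 43.5 kcal/mol in a conductor-like polarizable continuum model of acetonitrile and one of 43.9 kcal/mol in the SMD (solvation model based on density) continuum model of acetonitrile, a shift of +0.4 kcal/mol with the change of model. With 110 steps of this class counted, the same change of model shifts the barrier by +0.6 kcal/mol in the median, and by +0.3 kcal/mol to +0.8 kcal/mol in eight of ten; this step, itself counted, lies within that span. Turning to a further step of this class, the barrier in the conductor-like model of acetonitrile plus 0.6 kcal/mol serves as the estimate of the one in the SMD model of acetonitrile; the margin that goes with the estimate is 0.3 kcal/mol (so far does the span reach from its median); the margin tells how well the one model's barrier can stand in for the other's, nothing on either model's accuracy. With this step's own numbers the rule reads 43.5 kcal/mol plus 0.6 kcal/mol, or 44.1 kcal/mol, beside 43.9 kcal/mol computed in the SMD model of acetonitrile, a distance of 0.2 kcal/mol, inside the margin; had nothing been added, 0.4 kcal/mol would lie between the two. On the same geometries the more reliable ωB97M-V/def2-TZVP puts this step's gas-phase barrier 8.2 kcal/mol lower than B3LYP-D3(BJ)/def2-SVP does.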